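`N#Cc1cccc(-c2ccc[c:3]([N+:7]#[C-:9])c2)c1`

C3-C9 has to form and C3-N7 has to break, and these two are the only bonds that change in `N#Cc1cccc(-c2ccc[c:3]([N+:7]#[C-:9])c2)c1>>N#Cc1cccc(-c2ccc[c:3]([C:9]#[N:7])c2)c1`. C9 and N7 stay joined to each other, with a triple bond drawn between them on both sides of the arrow. The formal charges on N7 and C9 in the reactant are absent from the product. C3 is a carbon of one benzene ring, and a single bond links that ring to a second one bearing a cyano group. The step drawn here, read from left to right, is a rearrangement of an isocyanide to a nitrile.

A sceptic asks what has to be known before anyone quotes a barrier for this. Which kind of energy is meant? Where does the count begin? Barriers are counted from the reactant at its lowest located minimum; unless something else is named they are given in electronic energy, in the gas phase, at ωB97M-V/def2-TZVP//B3LYP-D3(BJ)/def2-SVP. How high is the saddle point on that convention? The calculation finds a barrier of 37.1 kcal/mol in electronic energy above the reactant at its lowest located minimum at ωB97M-V/def2-TZVP//B3LYP-D3(BJ)/def2-SVP in the gas phase.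

Is that the figure to quote? Zero-point energy is the next thing to check. Going from electronic energy to electronic energy with zero-point energy at B3LYP-D3(BJ)/def2-SVP in the gas phase lowers the barrier, counted from the reactant at its lowest located minimum, by 1.7 kcal/mol. With that term included, the step has a barrier of 35.5 kcal/mol in electronic energy with zero-point energy above the reactant at its lowest located minimum at ωB97M-V/def2-TZVP//B3LYP-D3(BJ)/def2-SVP in the gas phase.

What about enthalpy? Going from electronic energy to enthalpy at B3LYP-D3(BJ)/def2-SVP in the gas phase lowers the barrier, counted from the reactant at its lowest located minimum, by 1.8 kcal/mol. The computed value is a barrier of 35.4 kcal/mol in enthalpy above the reactant at its lowest located minimum at ωB97M-V/def2-TZVP//B3LYP-D3(BJ)/def2-SVP in the gas phase.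

And free energy? Going from electronic energy to free energy (harmonic, 1 atm) at B3LYP-D3(BJ)/def2-SVP in the gas phase lowers the barrier, counted from the reactant at its lowest located minimum, by 1.5 kcal/mol. This gives a barrier of 35.7 kcal/mol in free energy (harmonic, 1 atm) above the reactant at its lowest located minimum at ωB97M-V/def2-TZVP//B3LYP-D3(BJ)/def2-SVP in the gas phase.

Does the treatment of the low modes matter? Going from electronic energy to free energy (low modes after Grimme, 1 atm) at B3LYP-D3(BJ)/def2-SVP in the gas phase lowers the barrier, counted from the reactant at its lowest located minimum, by 1.5 kcal/mol. The step then carries a barrier of 35.6 kcal/mol in free energy (low modes after Grimme, 1 atm) above the reactant at its lowest located minimum at ωB97M-V/def2-TZVP//B3LYP-D3(BJ)/def2-SVP in the gas phase.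

One more choice remains open. The standard state of a free energy names the reference amount of each species, a pressure for a gas and a concentration for a dissolved species. With a concentration as the reference, the calculation has a barrier of 35.7 kcal/mol in free energy (harmonic, 1 M) above the reactant at its lowest located minimum at ωB97M-V/def2-TZVP//B3LYP-D3(BJ)/def2-SVP in the gas phase. Treating the low modes as before gives a barrier of 35.6 kcal/mol in free energy (low modes after Grimme, 1 M) above the reactant at its lowest located minimum at ωB97M-V/def2-TZVP//B3LYP-D3(BJ)/def2-SVP in the gas phase.

From where, finally, is all this counted? This step has one reacting molecule, so no complex of two partners enters the question. Every barrier so far shares the zero named at the outset. Is there a second starting point? The step also shows a barrier of 37.1 kcal/mol in electronic energy above the minimum at the reactant end of the path at ωB97M-V/def2-TZVP//B3LYP-D3(BJ)/def2-SVP in the gas phase.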